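`CC[CH:4]=[N+:2]=[N-:3].C/[N:9]=[CH:6]/CC(F)F`

The ring in question has five members, C4, N2, N3, N9 and C6, and it is assembled in the step drawn as `CC[CH:4]=[N+:2]=[N-:3].C/[N:9]=[CH:6]/CC(F)F>>CC[C@H:4]1[N:2]=[N:3][N:9](C)[C@H:6]1CC(F)F`. The step drawn here, read from left to right, is a 1,3-dipolar cycloaddition of a diazo compound to an imine. Partner A is `CC[CH:4]=[N+:2]=[N-:3]`, which bears N2, N3 and C4, and partner B is `C/[N:9]=[CH:6]/CC(F)F`, which bears C6 and N9.

The drawing settles the bookkeeping. Two bonds form: C4-C6 joins the substituted carbon of the diazo unit to the imine carbon, and N3-N9 joins the terminal nitrogen of that unit to the imine nitrogen. C4-N2 drops to a single bond, and so does C6-N9, while N2 and N3 are drawn doubly bonded on both sides of the arrow. C4 carries an ethyl group and one hydrogen, C6 carries a difluoroethyl group and one hydrogen, and N9 carries a methyl group. The two fluorines stand on the carbon next but one to C6, outside the ring.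

The drawing leaves several matters open. How far has each new bond come at the transition state, and where between reactants and product does that point lie? Which partner gives up electrons? What does it cost to bend each molecule into its reacting shape? How high is the barrier, and where does the step end?

The saddle point is characterised by a single imaginary frequency of 432i cm-1, and the path runs in one stage. Around the ring of five reacting atoms, the optimised structure has C4-C6 at 2.06 Å and N3-N9 at 2.24 Å at the transition state. In the finished ring, the same two bonds come to a C4-C6 distance of 1.54 Å at the product end of the path and an N3-N9 distance of 1.37 Å.

To follow the bonding through this structure, note that the charges are IAO charges and the bond orders are of Wiberg's kind, in the IAO basis, at B3LYP-D3(BJ)/def2-SVP. The two new links stand at a bond order of 0.47 for C4-C6 at the transition state and a bond order of 0.30 for N3-N9. The two bonds drawn double in the reactants and single in the product stand at a bond order of 1.16 for C4-N2 and a bond order of 1.50 for C6-N9. C4-C6 has made 47% of its change in bond order, and N3-N9 has made 26% of its change in bond order. At the transition state, C4-C6 is further along than N3-N9. On average the two forming bonds stand at 37% of their change in bond order at the transition state, and this is an early transition state.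

Electrons move between the partners as well. Partner A has given up 0.17 e of charge at the transition state, and partner B has taken up 0.17 e of charge at the transition state. On the side of the frontier orbitals, the gap from the HOMO of partner B to the LUMO of partner A at B3LYP-D3(BJ)/def2-SVP, 5.9 eV, is larger than the gap from the HOMO of partner A to the LUMO of partner B at B3LYP-D3(BJ)/def2-SVP, 5.3 eV.

The remaining questions concern energies, and here the level is ωB97M-V/def2-TZVP//B3LYP-D3(BJ)/def2-SVP in the gas phase, energies are told in electronic energy and a barrier is measured from the separated molecules, save where something else is named. The cost of reaching this geometry can be divided between the two molecules: the electronic distortion energy of partner A at B3LYP-D3(BJ)/def2-SVP in the gas phase, 22.4 kcal/mol, is larger than that of partner B, 12.7 kcal/mol. Set against these costs is an electronic interaction energy of -23.5 kcal/mol between the two distorted partners at the transition state at B3LYP-D3(BJ)/def2-SVP in the gas phase.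

How high, then, is the barrier? The calculation gives a barrier of 15.8 kcal/mol at ωB97M-V/def2-TZVP//B3LYP-D3(BJ)/def2-SVP in the gas phase, in electronic energy, above the separated molecules. The step ends, beyond the saddle point, at a reaction energy of -28.3 kcal/mol at ωB97M-V/def2-TZVP//B3LYP-D3(BJ)/def2-SVP in the gas phase, in electronic energy, between the separate, relaxed molecules of the two sides.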